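Start with me at the reactant end of the path, where no bond has yet started to change, and read the reaction as drawn: `C=CC[N+:8](=[CH2:7])[O-:9].O=C(C(F)(F)F)[CH:6]=[CH2:3]>>C=CC[N:8]1[CH2:7][C@@H:6](C(=O)C(F)(F)F)[CH2:3][O:9]1`. The step drawn here, read from left to right, is a 1,3-dipolar cycloaddition of a nitrone to an alkene.

What do you have at this end? You have two separate molecules. The nitrone is `C=CC[N+:8](=[CH2:7])[O-:9]`. Its reacting part is a chain of three atoms: C7, N8 and O9. C7 is a methylene end, joined to N8 by a double bond. N8 carries the formal positive charge. O9 is joined to N8 by a single bond and carries the formal negative charge. The remaining group on N8 is an allyl group, and its carbon-carbon double bond stands unchanged in the product.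

The alkene is `[CH2:3]=[CH:6]C(=O)C(F)(F)F`. Its double bond runs between C6 and C3. Which groups sit there? C3 is a bare methylene end, with two hydrogens. C6 carries one hydrogen and a trifluoroacetyl group: a carbonyl carbon bonded directly to C6, with a trifluoromethyl group on that carbonyl carbon. Neither the carbonyl group nor the trifluoromethyl group changes in the drawing.

Now, what has to happen on the way to the other end? Two bonds form. C7-C6 is a new bond, between the methylene end of the nitrone and the alkene carbon that bears the trifluoroacetyl group. O9-C3 is the other new bond, between the oxygen of the nitrone and the methylene end of the alkene. No bond breaks in the drawing. C7-N8 drops to a single bond, and C6-C3 drops to a single bond. N8-O9 is drawn single on both sides.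

What do you find at the product end? The product is `C=CC[N:8]1[CH2:7][C@@H:6](C(=O)C(F)(F)F)[CH2:3][O:9]1`. Walk round it: N8, C7, C6, C3, O9 and back to N8, which makes a ring of five atoms. Both formal charges are gone. N8 still bears the allyl group, and C6 still bears the trifluoroacetyl group, now as a ring carbon between C7 and C3.

And between these two ends? At the saddle point the reacting atoms form a ring of five atoms, and the shape there is exo, with the carbonyl group s-cis to the C6-C3 double bond.

A bond's progress is the share made of its change in Wiberg bond order from end to end of the path; the energies, electronic, in the gas phase, at B3LYP-D3(BJ)/def2-SVP, count from the complex of the two partners. The step has a barrier of 7.3 kcal/mol and a reaction energy of -20.8 kcal/mol. The saddle point has C7-C6 at 2.36 Å (bond order 0.28) and O9-C3 at 1.86 Å (bond order 0.51). 40%: so far, on the mean, the two forming bonds have come at the saddle point; over 415 steps of the class, computed alike, the median is 39%, and the middle eight tenths run from 30% to 42%: this step lies inside that span. Up to a reaction energy of -20.9 kcal/mol, their median, these steps make up the more downhill half, with saddle points at a median of 37%; the other half at 41%: in this class the bonds have come less far at the saddle points of the more downhill steps; this step is of the less downhill half. Three classes, computed alike and ordered by their median reaction energies, each with that median and, behind it, the median of how far the bonds have come at its saddle points: a retro-Diels-Alder loss of dinitrogen from the bicyclic adduct of an azine and an alkene, 196 steps: -35.2 kcal/mol, 39%; this step's class, 415 steps: -20.9 kcal/mol, 39%; a [2+2] cycloreversion of a cyclobutanone to a ketene and an alkene, 32 steps: +22.7 kcal/mol, 52%.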